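Notes to self on the nitrone series, starting from the drawing. Take the allyl member, `C=CC[N+:9](=[CH2:3])[O-:1].CO/[CH:2]=[CH:7]/C#N>>C=CC[N:9]1[CH2:3][C@@H:2](OC)[C@H:7](C#N)[O:1]1`. C3 is a bare methylene end, double-bonded to N9. O1 sits on N9 and carries the negative formal charge, N9 carries the positive one, and the allyl group stands on N9. The partner `CO/[CH:2]=[CH:7]/C#N` is a two-carbon alkene: C2 bears a methoxy group and C7 bears a cyano group. Two bonds form, C3-C2 and O1-C7, and they close a five-membered ring made of N9, C3, C2, C7 and O1. C2-C7 drops to a single bond, and so does C3-N9.

The alkene stays the same in all four members, and so does the C3, N9, O1 unit. The one thing that varies is the group on N9. The other three dipoles are `[CH2:3]=[N+:9]([O-:1])CC(=O)OC`, `[CH2:3]=[N+:9]([O-:1])CC` and `[CH2:3]=[N+:9]([O-:1])C1CC1`, that is (methoxycarbonyl)methyl, ethyl and cyclopropyl. N9 is the middle atom of the three-atom unit, so the varied group sits next to both C3 and O1 by one atom and takes part in neither new bond. Three of the groups reach N9 through a methylene carbon: allyl, (methoxycarbonyl)methyl and ethyl. They differ in what hangs on that carbon, which is a vinyl group, an ester group or a methyl group. Cyclopropyl stands apart, with N9 bonded straight to a carbon of a three-membered ring.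

What would one guess from this alone? The forecaster reasoned that the filled orbital of the nitrone would donate into the empty orbital of the alkene. It expected that groups feeding N9 would lower the barrier and that groups draining it would raise it. The forecaster judged that plain ethyl would be the most reactive member. The forecaster reasoned that the vinyl group of allyl would pull a little density away, and it expected allyl slightly above ethyl. The forecaster argued that the bent ring orbitals of cyclopropyl would make the dipole less willing to donate, and it expected that member above both open-chain alkyl groups. The ester one carbon away from N9 should drain the nitrone most clearly, and the forecaster expected the highest barrier there.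

Time for energies. What follows is electronic energy at ωB97M-V/def2-TZVP on geometries from B3LYP-D3(BJ)/def2-SVP in the gas phase, with each barrier counted from the separated molecules, wherever nothing else is named. The members are compared by their endo transition states, and the exo ones are left out. The blind forecast that the barriers would rise in the order the ethyl member, the allyl member, the cyclopropyl member and the (methoxycarbonyl)methyl member does not hold: in rising order of the barrier in electronic energy above the separated molecules at ωB97M-V/def2-TZVP//B3LYP-D3(BJ)/def2-SVP in the gas phase: the (methoxycarbonyl)methyl member, 15.0 kcal/mol; the allyl member, 18.7 kcal/mol, and the ethyl member, 19.2 kcal/mol, about the same; the cyclopropyl member, 20.3 kcal/mol. The span of those four barriers comes to a range of 5.3 kcal/mol between the lowest and the highest value of the barrier in electronic energy above the separated molecules at ωB97M-V/def2-TZVP//B3LYP-D3(BJ)/def2-SVP in the gas phase in the series. Alongside it stands a range of 6.0 kcal/mol between the lowest and the highest value of the barrier in electronic energy above the separated molecules at B3LYP-D3(BJ)/def2-SVP in the gas phase in the series.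

What about the reaction energy, one member at a time? The allyl case comes out with a reaction energy of -25.8 kcal/mol in electronic energy between the separate, relaxed molecules of the two sides at ωB97M-V/def2-TZVP//B3LYP-D3(BJ)/def2-SVP in the gas phase for the allyl member. Beside it stands a reaction energy of -26.8 kcal/mol in electronic energy between the separate, relaxed molecules of the two sides at ωB97M-V/def2-TZVP//B3LYP-D3(BJ)/def2-SVP in the gas phase for the (methoxycarbonyl)methyl member. Ethyl has a reaction energy of -25.3 kcal/mol in electronic energy between the separate, relaxed molecules of the two sides at ωB97M-V/def2-TZVP//B3LYP-D3(BJ)/def2-SVP in the gas phase for the ethyl member. Cyclopropyl has a reaction energy of -25.6 kcal/mol in electronic energy between the separate, relaxed molecules of the two sides at ωB97M-V/def2-TZVP//B3LYP-D3(BJ)/def2-SVP in the gas phase for the cyclopropyl member.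

On to the transition states themselves. By bond order is meant the Wiberg bond order in the IAO basis, by charge the IAO charge, at B3LYP-D3(BJ)/def2-SVP. The transition state is central in all four members. How far have the new bonds come? The two forming bonds have made 43% of their change in bond order on average at the transition state of the allyl member, and the two forming bonds have made 43% of their change in bond order on average at the transition state of the (methoxycarbonyl)methyl member. For the remaining pair, the two forming bonds have made 43% of their change in bond order on average at the transition state of the ethyl member, and the two forming bonds have made 43% of their change in bond order on average at the transition state of the cyclopropyl member.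

How evenly do the two bonds change? In rising order of the synchronicity at the transition state: the cyclopropyl member, 0.63; the allyl member, 0.71, and the (methoxycarbonyl)methyl member, 0.75, and the ethyl member, 0.75, about the same. And which of the two is out in front in each member? At the transition state of the allyl member, O1-C7 is less advanced than C3-C2, and at the transition state of the (methoxycarbonyl)methyl member, C3-C2 is further along than O1-C7. Likewise, C3-C2 is further along than O1-C7 at the transition state of the ethyl member, and C3-C2 is further along than O1-C7 at the transition state of the cyclopropyl member.

One more quantity to note down: the charges on O1 and C7, the two atoms of the new carbon-oxygen bond. The allyl structure carries a charge of -0.38 e on O1 at the transition state of the allyl member and a charge of -0.21 e on C7. With the ester group on board there is a charge of -0.39 e on O1 at the transition state of the (methoxycarbonyl)methyl member and a charge of -0.20 e on C7. Ethyl shows a charge of -0.38 e on O1 at the transition state of the ethyl member and a charge of -0.20 e on C7. Cyclopropyl shows a charge of -0.40 e on O1 at the transition state of the cyclopropyl member and a charge of -0.23 e on C7.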